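`O=[C:4]=[CH:2]F.CC(C)(C)OC[CH:7]=[O:8]`

What does putting a methyl group on C2 in place of fluorine do to the barrier when a ketene adds to this aldehyde?

Start with the drawings. The aldehyde `CC(C)(C)OC[CH:7]=[O:8]` brings C7 and O8 to the reaction, and the ketene brings C2 and C4. Two bonds form, C2-C7 and C4-O8, while C2-C4 and C7-O8 each drop to a single bond. The drawn product holds a four-membered ring. The group that changes stands on C2, one end of the new C2-C7 bond and the neighbour of C4: fluorine in `O=[C:4]=[CH:2]F`, methyl in `CC=C=O`.

From the structures alone, one would expect the attack of O8 on C4 to be the decisive event. The forecaster reasoned that fluorine would pull density out of the ketene and make C4 a better acceptor for the oxygen lone pair. It thought that methyl would make the ketene less electrophilic, and that it would add some cost beside the forming C2-C7 bond. The forecaster concluded that the fluoro member would have the lower barrier, and it guessed a size for the gap.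

Energies are given in electronic energy at ωB97M-V/def2-TZVP//B3LYP-D3(BJ)/def2-SVP in the gas phase, unless something else is named, and a barrier is counted from the separated molecules. The blind forecast that the fluoro member would have the lower barrier holds: the barrier in electronic energy above the separated molecules at ωB97M-V/def2-TZVP//B3LYP-D3(BJ)/def2-SVP in the gas phase for the fluoro member, 10.9 kcal/mol, is lower than that for the methyl member, 21.8 kcal/mol. On the size of that gap, the blind forecast of 3.0 kcal/mol for the gap by which the fluoro member would lie below the other, both barriers taken in electronic energy above the separated molecules at ωB97M-V/def2-TZVP//B3LYP-D3(BJ)/def2-SVP in the gas phase, came out 7.9 kcal/mol too small. Read across the pair, the barrier in electronic energy above the separated molecules at ωB97M-V/def2-TZVP//B3LYP-D3(BJ)/def2-SVP in the gas phase of the methyl member lies 10.9 kcal/mol above that of the fluoro member. For comparison, the barrier in electronic energy above the separated molecules at B3LYP-D3(BJ)/def2-SVP in the gas phase for the methyl member, 18.3 kcal/mol, is higher than that for the fluoro member, 6.6 kcal/mol.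

Turn to the transition states. The changed group stands on C2. The bond to ask about is C2-C7. C2-C7 at the transition state of the fluoro member, 2.32 Å, is longer than that bond at the transition state of the methyl member, 2.28 Å. How far a bond has come is read from bond orders, and bond orders are Wiberg bond orders in the IAO basis, at B3LYP-D3(BJ)/def2-SVP. The share of its change in bond order that C2-C7 has made at the transition state of the methyl member, 31%, is larger than that at the transition state of the fluoro member, 25%.

The other new bond is C4-O8, on the neighbour of C2. C4-O8 at the transition state of the methyl member, 1.82 Å, is shorter than that bond at the transition state of the fluoro member, 1.88 Å. For this bond too, the share of its change in bond order that C4-O8 has made at the transition state of the methyl member, 39%, is larger than that at the transition state of the fluoro member, 33%. Placed on the path as a whole, the transition state is early in both members.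

Where does the step end? The reaction energy in electronic energy between the separate, relaxed molecules of the two sides at ωB97M-V/def2-TZVP//B3LYP-D3(BJ)/def2-SVP in the gas phase for the fluoro member, -46.8 kcal/mol, is lower than that for the methyl member, -36.3 kcal/mol.

And the C4-O8 distance at the transition state: does it go along with the barrier?

In this pair the lower barrier in electronic energy above the separated molecules at ωB97M-V/def2-TZVP//B3LYP-D3(BJ)/def2-SVP in the gas phase goes with the longer C4-O8 distance at the transition state.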